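`C[c:5]1[n:7][n:2][n:8](-c2ccc(-c3ccccc3)cc2)[n:6]1`

A: Start with what sits on the ring. C5 carries a methyl group, and N8 carries a para-biphenylyl group, a phenyl ring with a second phenyl ring at its para position.

B: And the atoms next to those two?

A: N6 stands between C5 and N8. On the other side, N7 and N2 complete the ring, with N7 joined to C5 and N2 joined to N8. The tetrazole ring has five members, one carbon and four nitrogens, and of the four nitrogens N8 alone bears a substituent. The reaction as drawn is `C[c:5]1[n:7][n:2][n:8](-c2ccc(-c3ccccc3)cc2)[n:6]1>>C[C:5]#[N+:6][N-:8]c1ccc(-c2ccccc2)cc1.[N:7]#[N:2]`.

B: Which bonds must go to get from the left side to the right?

A: Two bonds break: C5-N7 and N8-N2. C5 parts from N7, and N8 parts from N2. N7 and N2 leave the ring as molecular nitrogen, still joined to each other, and N2-N7 is a triple bond in that product.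

B: What remains of the ring?

A: An open chain of three atoms, C5, N6 and N8. N6 keeps both of its neighbours. The methyl group stays on C5 and the aryl group stays on N8. C5-N6 is drawn as a triple bond in this product, N6 bears a formal positive charge and N8 a formal negative charge. That product is a nitrile imine.

B: The tetrazole as drawn has no formal charges at all. Does any new bond form between atoms that were apart?

A: None does. Every bond drawn in the products joins atoms that were already bonded in the reactant, so one molecule simply becomes two.

B: Do the phenyl rings take part?

A: No bond in either phenyl ring is among those that change.

B: How high is the barrier to this ring opening?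

A: No structure was relaxed in a solvent: each number there rests on single points at the gas-phase geometries and is set against the gas phase; energies are electronic, at B3LYP-D3(BJ)/def2-SVP, the barrier counted from the minimum at the reactant end of the path; 0.5 kcal/mol or less counts as about the same. The calculation gives this ring opening a barrier of 39.0 kcal/mol in the gas phase.

B: In the conductor-like model acetonitrile raises the barrier by 0.8 kcal/mol and toluene raises it by 0.6 kcal/mol.

A: In SMD acetonitrile raises the barrier by 1.6 kcal/mol and toluene raises it by 1.3 kcal/mol.

B: Between the conductor-like model and SMD the barrier differs most for acetonitrile: by 0.8 kcal/mol, SMD's being the higher.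

A: The charges are IAO charges. The labelled atoms are the five ring atoms as drawn, C5, N6, N7, N2 and N8; at them C5-N7 and N8-N2 break, and C5-N6 and N2-N7 are triple bonds in the products.

B: Signs aside, the labelled atoms bear 0.49 e less charge at the transition state than at the reactant end of the path.

A: Take 100 steps computed alike whose labelled atoms bear over 0.10 e less charge, signs aside, at the transition state: acetonitrile in the conductor-like model lowers the barrier in 31 of them, leaves it about the same in 35 and raises it in 34; this step is among the 34 with the higher barrier; in SMD acetonitrile raises this step's barrier.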